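Bonds to be made and broken, as drawn in `CC(=O)/[CH:9]=[C:1](/[C:8]#N)[NH2:6]>>CC(=O)[CH:9]([C:8]#N)[C-:1]=[NH2+:6]`: C9-C8 forms and C1-C8 breaks. Its class: steps of two public data sets, computed anew, in which bonds between the same elements form, break and change their order in the same pattern.

What is the reactant? It is a neutral chain of atoms with one carbon-carbon double bond between C1 and C9, and no atom in it carries a formal charge. C9 bears one hydrogen and an acetyl group. C1 bears no hydrogen; its two substituents are the amino group, attached through N6, and the cyano group, attached through C8.

Which group changes its place? The cyano group does. It stands on C1 in the reactant and on C9 in the product, and the two carbons are neighbours, so this is a shift between adjacent atoms. C8 keeps its triple bond to nitrogen on both sides of the arrow. The acetyl group is drawn alike on both sides, and no hydrogen changes its atom.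

What shape do the reacting atoms take on the way? At the saddle point three of the labelled atoms, C1, C8 and C9, form a ring, and C1-N6 lies outside it.

What is new in the product? C1-C9 drops to a single bond and C1-N6 rises to a double bond. C9 is now a saturated carbon bearing hydrogen, the acetyl group, the cyano group and C1. C1 has two neighbours, C9 and N6, and a formal negative charge. N6 bears a formal positive charge and two hydrogens, and the molecule as a whole is neutral.

Gas phase, electronic energies, barriers from the minimum at the reactant end of the path; the geometries come from B3LYP-D3(BJ)/def2-SVP. From B3LYP/def2-SVP to B3LYP-D3(BJ)/def2-SVP this step's barrier goes from 75.9 kcal/mol to 75.6 kcal/mol: by -0.3 kcal/mol. For that change the class's median is -0.1 kcal/mol over 116 steps computed alike; eight of ten lie between -0.6 kcal/mol and +0.3 kcal/mol; this step lies inside that span. Between B3LYP/def2-SVP and B3LYP-D3(BJ)/def2-SVP the class's median move is small, -0.1 kcal/mol: on a next step of this class computed alike it is the allowance that counts: 0.5 kcal/mol around the barrier at B3LYP/def2-SVP with the median added, as in eight of ten or more of these steps. This step's own sum, 75.8 kcal/mol, misses its barrier at B3LYP-D3(BJ)/def2-SVP by 0.2 kcal/mol: within the allowance; taken as it is, the barrier at B3LYP/def2-SVP misses that at B3LYP-D3(BJ)/def2-SVP by 0.3 kcal/mol; this step is one of the 116 steps counted.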